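The forecaster had before it the two drawn structures, `C/C=C/C(=O)ON` and `C[C@H](C=C=O)ON`, the list of bonds that change, and the level and medium at which the answer would be given. It had no geometry of the saddle point, no bond order, no charge and no energy. The labelled reaction is `C/[CH:3]=[CH:6]/[C:1](=[O:8])[O:7]N>>C[C@@H:3]([O:7]N)[CH:6]=[C:1]=[O:8]`.

What the drawings alone say is this. In the reactant O7 carries the amino group and is bonded to the carbonyl carbon C1. In the product the same oxygen sits on C3, the carbon that bears the methyl group. C3-O7 forms and C1-O7 breaks. C6-C3 drops to a single bond, and C1-C6 rises to a double bond, which leaves C1 as the middle carbon of a cumulated unit with C6 and O8. The atoms C1, C6, C3 and O7 make up a ring of four atoms at the transition state.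

From this the forecaster reasoned toward a barrier. It reasoned that nothing would assist the migrating oxygen, and that the amino group should remain a spectator. The forecaster held that the methyl group could offer only mild support to positive character developing on C3. The forecaster argued that a shift of this kind across a four-membered arrangement should be geometrically and electronically costly. It reasoned that the stabilisation of the conjugated ester would be given up before the cumulated unit could develop. On the geometry, the forecaster thought that the product should lie above the reactant in energy, and it inferred that the transition state would therefore look like the product. The breaking bond was expected to be stretched already, and the forming bond was expected to be the shorter of the two.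

The calculation locates the saddle point with a single imaginary frequency of 460i cm-1, and the path runs in one stage. Its geometry shows lengths of 1.86 Å for C3-O7 and 1.67 Å for C1-O7 at the transition state. For reference, the calculation gives C1-O7 at 1.36 Å at the reactant end of the path, and C3-O7 at 1.42 Å at the product end of the path. In the mode itself, C3-O7 makes up 68% of the stretching of the two forming and breaking bonds in the imaginary mode.

How the electrons are distributed at this point needs a convention: the bond orders are of Wiberg's kind, in the IAO basis and the charges are IAO charges, at B3LYP-D3(BJ)/def2-SVP. On that footing the calculation gives C3-O7 with a bond order of 0.50 at the transition state and C1-O7 with a bond order of 0.58. The carbon frame shows C6-C3 with a bond order of 1.24 and C1-C6 with a bond order of 1.39. As a summary of the two bonds to O7, on average the two forming and breaking bonds stand at 48% of their change in bond order. Along the path as a whole, along the path C3-O7 and C1-O7 change together. On the question of charge at the methyl-bearing carbon, the calculation gives a charge of -0.06 e on C3 at the reactant end of the path and a charge of 0.12 e on C3 at the transition state.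

For the energies, the level is ωB97M-V/def2-TZVP//B3LYP-D3(BJ)/def2-SVP in the gas phase and the energies are given in electronic energy, unless something else is named; a barrier is counted from the minimum at the reactant end of the path. The calculation gives a 58.5 kcal/mol barrier in electronic energy above the minimum at the reactant end of the path at ωB97M-V/def2-TZVP//B3LYP-D3(BJ)/def2-SVP in the gas phase. The two ends of the path are separated by a reaction energy of 22.7 kcal/mol in electronic energy between the minima at the two ends of the path at ωB97M-V/def2-TZVP//B3LYP-D3(BJ)/def2-SVP in the gas phase.

The verdicts can now be taken item by item. On the height of the climb, the blind forecast of 45.0 kcal/mol for the barrier in electronic energy above the minimum at the reactant end of the path at ωB97M-V/def2-TZVP//B3LYP-D3(BJ)/def2-SVP in the gas phase came out 13.5 kcal/mol too low. On the new bond to oxygen, the blind forecast of 1.90 Å for C3-O7 at the transition state came out 0.04 Å too long, which counts as a hit. On the bond that is given up, the forecast of 2.10 Å for C1-O7 came out 0.43 Å too long. On the position of the saddle point along the path, the blind forecast that the transition state would be late does not hold: this is a central transition state.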